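`[CH2:3]=[N+:5]=[N-:1].C[C:8]#[C:4]CC#N>>C[C:8]1=[C:4](CC#N)[CH2:3][N:5]=[N:1]1`

`[CH2:3]=[N+:5]=[N-:1].C[C:8]#[C:4]c1cccc(C#N)c1>>C[C:8]1=[C:4](c2cccc(C#N)c2)[CH2:3][N:5]=[N:1]1`

One class holds both reactions shown: taken from left to right as drawn, either one is a 1,3-dipolar cycloaddition of a diazo compound to an alkyne.

The cyanomethyl member and the 3-cyanophenyl member have the same diazo compound on the left-hand side, and in each the alkyne carries a methyl group on C8. That diazo compound is a chain of C3, N5 and N1, with a plus charge on N5 and a minus charge on N1. It stands beside the alkyne as a separate molecule. On the right-hand side of each reaction stands one uncharged molecule, a five-membered ring of C3, C4, C8, N1 and N5.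

The right-hand side has two bonds that the left-hand side lacks: C3-C4 and N1-C8. C3-N5, double on the left, drops to a single bond. C4-C8, triple on the left, is a double bond in the ring. No bond is gone outright: every pair of atoms bonded on the left is still bonded on the right.

The one group that changes is the one on C4. On both sides it sits directly on that atom, whose bonds change: on an alkyne carbon at the left, on a ring carbon at the right. In the cyanomethyl member it is a methylene carbon bearing a cyano group. In the 3-cyanophenyl member it is a benzene ring with a cyano group at the meta position, so three ring carbons stand between C4 and the cyano group.

Lower means further towards the negative; at 1.0 kcal/mol or less apart, two reaction energies are too close to call; only the level changes; the reaction energies stay electronic and in the gas phase; a reaction energy is, for both members, the difference between the separate, relaxed molecules of the two sides, left-hand side subtracted from right-hand side; structures are not part of the comparison: reactants and products are those optimised at B3LYP-D3(BJ)/def2-SVP for both levels.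

The cyanomethyl member's reaction energy at M06-2X/def2-TZVP amounts to -52.1 kcal/mol, the 3-cyanophenyl member's to -50.2 kcal/mol; the difference comes to 1.9 kcal/mol, and the lower value belongs to the cyanomethyl member.

For the reaction energy at ωB97M-V/def2-TZVP the calculation returns -57.1 kcal/mol for the cyanomethyl member and -55.1 kcal/mol for the 3-cyanophenyl member: a difference of 2.0 kcal/mol, and the cyanomethyl member lies lower.

On paper, the 3-cyanophenyl member's reaction forwards and the cyanomethyl member's backwards add up to an exchange, whose energy is the 3-cyanophenyl member's reaction energy less the cyanomethyl member's.

Putting ωB97M-V/def2-TZVP in place of M06-2X/def2-TZVP shifts the cyanomethyl member's reaction energy by -5.0 kcal/mol and the 3-cyanophenyl member's by -4.9 kcal/mol; the difference between the two changes by 0.1 kcal/mol, from +1.9 kcal/mol to +2.0 kcal/mol.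

In this class, where 566 pairs of 491 reactions are counted, a reaction energy shifts by 5.2 kcal/mol in the median, a difference by 0.4 kcal/mol (sizes only); eight in ten differences change by 0.7 kcal/mol at most; ranking is possible at M06-2X/def2-TZVP for 446 pairs: at ωB97M-V/def2-TZVP the ranking comes out the same in 436, opposite in none, too close to call in 10; this pair is one of the pairs counted for the class.

In the case of one more pair from this class, take the difference at ωB97M-V/def2-TZVP to be its value at M06-2X/def2-TZVP: within 0.7 kcal/mol of that value eight times out of ten; the ranking is kept in 436 of 446 ranked pairs; for a single reaction energy the median shift is 5.2 kcal/mol: at least twice a difference's 0.4 kcal/mol; the 0.7 kcal/mol reflects how the differences scatter, not how accurate either level is.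

This pair's own difference changes by 0.1 kcal/mol between the two settings, within the rule's 0.7 kcal/mol; and the cyanomethyl member keeps the lower reaction energy from M06-2X/def2-TZVP to ωB97M-V/def2-TZVP.

How often such an estimate holds was counted on some computed cases of the class; for further cases it may hold less often.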